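Start where nothing has happened yet, and ask only what the drawings allow. One partner is `CCOC(=O)[C:2]#[N+:4][O-:3]`, in which C2 carries an ester group and is drawn with a triple bond to N4, and N4, formally positive, is bonded to the formally negative O3. The other partner is `C/[CH:9]=[CH:8]/C=O`, an alkene in which C9 bears a methyl group and C8 bears an aldehyde group. The product is `CCOC(=O)[C:2]1=[N:4][O:3][C@H:8](C=O)[C@H:9]1C`. Comparing the two sides tells what has to change. C2-C9 forms and O3-C8 forms, so a ring closes in the product. C2-N4 drops to a double bond, and C9-C8 drops to a single bond. At the transition state the reacting atoms form a ring of five atoms.

That much is bookkeeping. What has to be known beyond it? How long are the two new bonds near the top of the climb? How high is that top, and where on the path does it lie? Do C2-C9 and O3-C8 change together or one after the other? The drawings answer none of these.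

Before any number can be trusted, its meaning has to be fixed. For the energies, the level is B3LYP-D3(BJ)/def2-SVP in the gas phase and the energies are given in electronic energy, unless something else is named; a barrier is counted from the complex of the two partners. For the bonds, the bond orders are of Wiberg's kind, in the IAO basis.

Now walk from the reactant end. The thing to look at is the pair of gaps that must close, carbon to carbon on one side of the ring and oxygen to carbon on the other, each with its length and its bond order. In the calculation, 24% into the stretch of the path in which the bonds change, the electronic energy at B3LYP-D3(BJ)/def2-SVP in the gas phase stands at 13.1 kcal/mol above the complex of the two partners; C2-C9 is 2.22 Å long (bond order 0.24), O3-C8 is 2.51 Å long (0.12).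

How much climbing is left from there, and where does it stop? As computed, the transition state lies at 30% of the stretch of the path in which the bonds change. The height of that saddle point comes out as a barrier of 13.4 kcal/mol in electronic energy above the complex of the two partners at B3LYP-D3(BJ)/def2-SVP in the gas phase. A sceptic asks whether one functional alone is to be believed; a second treatment on the same geometry yields a barrier of 16.4 kcal/mol in electronic energy above the complex of the two partners at ωB97M-V/def2-TZVP//B3LYP-D3(BJ)/def2-SVP in the gas phase.

The next matter is the product side of the saddle. The same two distances deserve a second look there, and so does the energy, whose sign relative to the starting complex is now the thing to check. On that side of the path, 76% into the stretch of the path in which the bonds change, the electronic energy at B3LYP-D3(BJ)/def2-SVP in the gas phase stands at 9.4 kcal/mol below the complex of the two partners; C2-C9 is 1.59 Å long (bond order 0.90), O3-C8 is 1.98 Å long (0.59).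

Two snapshots show where the atoms stand at two places, and the reader can set them side by side. The question of sequence, though, is a question about the whole path, and it needs its own answer, taken from the course of both bond orders. Is there an order between the two new bonds at all? On this the calculation is definite: along the path C2-C9 changes before O3-C8.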